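I start from two structures: `C=[C:9](/[C:7](C)=[CH:6]\C)[NH2:8]` for the first reaction, `C[C@@:11](N)([CH:1]=O)[NH:12][CH:2]=O` for the second reaction. I take them one at a time.

I begin with the chain of carbons that has an amino group on it. C9 sits in the middle. It holds a terminal methylene group through a double bond, it holds the amino nitrogen N8, and it is joined to C7. C7 bears a methyl group and is double-bonded to C6. C6 bears one hydrogen and a methyl group. So I have two carbon-carbon double bonds joined through one single bond, and a nitrogen with two hydrogens at the junction carbon.

Where does this molecule go? The product is `C=[C:9]1[C-:7](C)[C@H:6](C)[NH2+:8]1`. I read the changes off the two drawings. N8-C6 forms. C7-C6 drops to a single bond. The product holds a ring of four atoms. Its members are C9, C7, C6 and N8. The methylene group still hangs on C9, outside the ring. N8 keeps both hydrogens and now has four bonds, so it is drawn with a positive charge. C7 keeps its methyl group and is drawn with a negative charge. C6 now has four different neighbours and is drawn as a stereocentre. Nothing leaves the molecule. I commit to that: one bond forms, none breaks, and two formal charges appear that were absent at the start.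

Now the second reaction. C11 is a carbon with four different groups. It bears a methyl group, an amino group, a formyl group whose carbon is C1, and the nitrogen N12. N12 carries one hydrogen and a second formyl group, whose carbon is C2. That makes an aldehyde on one side of C11 and a formamide on the other.

The product side shows `[H]/[N:12]=[C:11](/C)N` and `O=[CH:2][CH:1]=O`. I read the changes again. C11-C1 breaks. N12-C2 breaks. C1-C2 forms. C11-N12 rises to a double bond. The two formyl carbons end up joined to each other, each still with its oxygen and its hydrogen. C11 keeps its methyl group and its amino group and gains an imine nitrogen, N12, which keeps its hydrogen. At the transition state the reacting atoms form a ring of four atoms. I commit to that too: one bond forms, two break, and every product is drawn without formal charge.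

Where are the two alike, going by the drawings? Each starts from one molecule. Each has an amino group on a central carbon. Each has four labelled atoms, three carbons and one nitrogen. Where are they unlike? The first reaction has no oxygen at all, and the second reaction has two carbonyl groups. One closes a ring that stays in the product. The other passes its formyl groups to each other and keeps no ring. One ends with charges drawn on nitrogen and carbon, the other with neutral fragments. The stereocentre is made in one and is lost in the other. Reading the two side by side, the second reaction's one reactant molecule ends as two molecules, the first reaction's stays one; in neither is a hydrogen among the atoms whose bonds form or break.

I need energies now.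

All barriers here stand at ωB97M-V/def2-TZVP on geometries from B3LYP-D3(BJ)/def2-SVP in the gas phase; each barrier is counted from the minimum at the reactant end of the path. The frequencies at B3LYP-D3(BJ)/def2-SVP give the zero-point and thermal terms; the temperature is 298.15 K.

From electronic energy to free energy, the first reaction's barrier in kcal/mol reads 69.0, 67.0 (zero-point energy added), 66.6 (enthalpy), 67.7 (free energy, harmonic, 1 atm), 67.3 (free energy, low modes after Grimme, 1 M).

The barrier of the second reaction, kind by kind, in kcal/mol: 70.4 (electronic energy), 67.6 (with zero-point energy), 67.5 (enthalpy), 68.1 (free energy, harmonic, 1 atm), 67.7 (free energy, low modes after Grimme, 1 M).

I go through the kinds of energy in turn. What does zero-point energy do to each barrier? On that step, adding zero-point energy moves the second reaction's barrier by -2.8 kcal/mol and the first reaction's by -2.0 kcal/mol: the second reaction's step is the lower by 0.8 kcal/mol.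

What happens on the way from enthalpy to free energy? There, going from enthalpy to free energy (harmonic, 1 atm) moves the first reaction's barrier by +1.1 kcal/mol and the second's by +0.6 kcal/mol: about the same step in both.

How do the two zero-point steps stand among other computed reactions of their own kind? Against that background, the first reaction's zero-point step, -2.0 kcal/mol, lies between the first and the last tenth of the 5,363 computed reactions in which one molecule stays one: median -2.2 kcal/mol, first and last tenth -3.9 kcal/mol and -0.9 kcal/mol. Likewise, the second reaction's zero-point step, -2.8 kcal/mol, lies between the first and the last tenth of the 1,588 computed reactions in which one molecule ends as more: median -4.2 kcal/mol, first and last tenth -6.1 kcal/mol and -2.3 kcal/mol.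

The standard state still has to change.

From 1 atm to 1 M neither free-energy barrier moves: in each reaction one species becomes one saddle point.

Which barrier stands where at the two ends of this walk? By the calculation, in electronic energy the second reaction's barrier is the higher by 1.4 kcal/mol, in free energy (low modes after Grimme, 1 M) by 0.4 kcal/mol: the gap has shrunk by 1.0 kcal/mol.

How often does a pair like this one show such a zero-point step? On that count, the zero-point step is the lower for the reaction whose molecule ends as more, as in 66 of 100 pairs of this kind.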